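The reactant side of `C[C:7](=O)[O:3]/[CH:6]=[C:4](/C1OCCO1)[C:2](C)=[O:5]>>C[C:7](=O)[O:5]/[C:2](C)=[C:4](/C1OCCO1)[CH:6]=[O:3]` has the acetyl carbon C7 on O3, and O3 on C6, a CH carbon doubly bonded to C4. C4 carries a dioxolane ring and C2, and C2 carries a methyl group and the carbonyl oxygen O5. On the product side C7 sits on O5, C6 is a formyl carbon with O3 as its carbonyl oxygen, and C2 keeps its methyl group and is doubly bonded to C4. Read off the drawing, O5-C7 forms, O3-C7 breaks, C2-C4 rises to a double bond, C6-O3 rises to a double bond, C4-C6 drops to a single bond, and O5-C2 drops to a single bond.

As drawn, from left to right, this step is a 1,5-shift of an acyl group between the two oxygens of an enol ester of a 1,3-dicarbonyl compound.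

The forecaster pictured O5 attacking C7 while O3 departed, with C7 passing through a roughly tetrahedral geometry. The forecaster judged O5 a weak nucleophile and C7 a moderate electrophile. The forecaster concluded that the uncatalysed shift should be concerted and energetically demanding. The dioxolane ring on C4 and the methyl group on C2 were expected to raise the barrier further. Enolisation was expected to be easier for an aldehyde than for a ketone, which should favour the reactant. The forecaster reasoned that the product would gain a fully substituted double bond between C2 and C4. The forecaster reasoned that the methyl, acetoxy, formyl and dioxolane groups on one double bond would count against the product. On balance the step was expected to be slightly uphill.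

The height of the climb comes next. What follows is electronic energy at ωB97M-V/def2-TZVP on geometries from B3LYP-D3(BJ)/def2-SVP in the gas phase wherever nothing else is named, with each barrier counted from the reactant at its lowest located minimum. The climb to the saddle point comes out as a 15.3 kcal/mol barrier in electronic energy above the reactant at its lowest located minimum at ωB97M-V/def2-TZVP//B3LYP-D3(BJ)/def2-SVP in the gas phase. The blind forecast of 28.0 kcal/mol for the barrier in electronic energy above the reactant at its lowest located minimum at ωB97M-V/def2-TZVP//B3LYP-D3(BJ)/def2-SVP in the gas phase came out 12.7 kcal/mol too high.

Zero-point energy is the first term to enter, and the calculation arrives at a 14.6 kcal/mol barrier in electronic energy with zero-point energy above the reactant at its lowest located minimum at ωB97M-V/def2-TZVP//B3LYP-D3(BJ)/def2-SVP in the gas phase. Enthalpy is the next kind of energy, with a 14.2 kcal/mol barrier in enthalpy above the reactant at its lowest located minimum at ωB97M-V/def2-TZVP//B3LYP-D3(BJ)/def2-SVP in the gas phase. Going from electronic energy to enthalpy at B3LYP-D3(BJ)/def2-SVP in the gas phase lowers the barrier, counted from the reactant at its lowest located minimum, by 1.1 kcal/mol. For free energy, the harmonic treatment yields a 15.5 kcal/mol barrier in free energy (harmonic, 1 atm) above the reactant at its lowest located minimum at ωB97M-V/def2-TZVP//B3LYP-D3(BJ)/def2-SVP in the gas phase. Treating the low modes after Grimme yields a 15.3 kcal/mol barrier in free energy (low modes after Grimme, 1 atm) above the reactant at its lowest located minimum at ωB97M-V/def2-TZVP//B3LYP-D3(BJ)/def2-SVP in the gas phase. Going from electronic energy to free energy (low modes after Grimme, 1 atm) at B3LYP-D3(BJ)/def2-SVP in the gas phase moves the barrier, counted from the reactant at its lowest located minimum, by 0.0 kcal/mol, which counts as about the same.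

A standard state is the reference pressure or concentration to which the free energy of a species is referred, for a dissolved species a fixed molar concentration. The harmonic treatment at the molar state leads to a 15.5 kcal/mol barrier in free energy (harmonic, 1 M) above the reactant at its lowest located minimum at ωB97M-V/def2-TZVP//B3LYP-D3(BJ)/def2-SVP in the gas phase. The low modes after Grimme at that state lead to a 15.3 kcal/mol barrier in free energy (low modes after Grimme, 1 M) above the reactant at its lowest located minimum at ωB97M-V/def2-TZVP//B3LYP-D3(BJ)/def2-SVP in the gas phase.

The path carries a reaction energy of 2.8 kcal/mol in electronic energy between the minima at the two ends of the path at ωB97M-V/def2-TZVP//B3LYP-D3(BJ)/def2-SVP in the gas phase. The same path carries a reaction energy of 2.2 kcal/mol in electronic energy between the minima at the two ends of the path at B3LYP-D3(BJ)/def2-SVP in the gas phase. The two sides show a reaction energy of 2.8 kcal/mol in electronic energy between the separate, relaxed molecules of the two sides at ωB97M-V/def2-TZVP//B3LYP-D3(BJ)/def2-SVP in the gas phase. The blind forecast of 2.0 kcal/mol for the reaction energy in electronic energy between the separate, relaxed molecules of the two sides at ωB97M-V/def2-TZVP//B3LYP-D3(BJ)/def2-SVP in the gas phase came out 0.8 kcal/mol too low, which counts as a hit.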